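`C=C[C:7]([CH:4]=[CH2:8])=[O:2].C/[CH:5]=[CH:3]\C`

Six reacting atoms make up the ring at the saddle point of this step: O2, C7, C4 and C8 from one molecule, C5 and C3 from the other. What is joined to what, to begin with? Drawn out, the step is `C=C[C:7]([CH:4]=[CH2:8])=[O:2].C/[CH:5]=[CH:3]\C>>C=C[C:7]1=[CH:4][CH2:8][C@H:5](C)[C@H:3](C)[O:2]1`. The step drawn here, read from left to right, is a hetero-Diels-Alder reaction of a heterodiene with an alkene.

Reading the two sides, C8-C5 forms and O2-C3 forms. C4-C7 rises to a double bond. C8-C4 drops to a single bond, C7-O2 drops to a single bond and C5-C3 drops to a single bond. The vinyl group on C7 stays as drawn, and a methyl group stays on each of C5 and C3. The saddle point itself is exo, with methyl as the reference group.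

Where does that saddle point come from? It and the minima on both sides were optimised at B3LYP-D3(BJ)/def2-SVP, and every other level named here is a single point on those geometries. What does a barrier for this step amount to once its level is named? How far does each other level stand from the geometry's own, and in which direction? What becomes of the reaction energy? Energies are given in electronic energy at B3LYP-D3(BJ)/def2-SVP in the gas phase and a barrier is counted from the separated molecules, unless something else is named.

The shifts are what has to be known now. Begin with the one other level whose name opens like the geometry's own. In electronic energy in the gas phase, the change from B3LYP-D3(BJ)/def2-SVP to B3LYP/6-31G(d)//B3LYP-D3(BJ)/def2-SVP raises the barrier, counted from the separated molecules, by 7.8 kcal/mol. The next two levels share one functional name and differ in basis set. In electronic energy in the gas phase, the change from B3LYP-D3(BJ)/def2-SVP to M06-2X/6-311+G(d,p)//B3LYP-D3(BJ)/def2-SVP raises the barrier, counted from the separated molecules, by 4.6 kcal/mol. For the second of that pair, in electronic energy in the gas phase, the change from B3LYP-D3(BJ)/def2-SVP to M06-2X/def2-TZVP//B3LYP-D3(BJ)/def2-SVP raises the barrier, counted from the separated molecules, by 6.0 kcal/mol. Two levels remain, each with a functional of its own on one common basis set. In electronic energy in the gas phase, the change from B3LYP-D3(BJ)/def2-SVP to PBE0-D3(BJ)/def2-TZVP//B3LYP-D3(BJ)/def2-SVP moves the barrier, counted from the separated molecules, by 0.7 kcal/mol: the two values count as about the same. For the remaining one, in electronic energy in the gas phase, the change from B3LYP-D3(BJ)/def2-SVP to ωB97X-D/def2-TZVP//B3LYP-D3(BJ)/def2-SVP raises the barrier, counted from the separated molecules, by 7.6 kcal/mol.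

With the direction of each shift in hand, what are the barriers themselves? One set of structures, the saddle point and the minima on both sides as optimised at B3LYP-D3(BJ)/def2-SVP, gives a barrier in electronic energy above the separated molecules in the gas phase of 15.7 kcal/mol at B3LYP-D3(BJ)/def2-SVP, 23.5 kcal/mol at B3LYP/6-31G(d), 20.3 kcal/mol at M06-2X/6-311+G(d,p), 21.7 kcal/mol at M06-2X/def2-TZVP, 16.4 kcal/mol at PBE0-D3(BJ)/def2-TZVP and 23.3 kcal/mol at ωB97X-D/def2-TZVP.

What of the two ends of the path, each taken as separate molecules? The geometry's own level brings a reaction energy of -34.5 kcal/mol at B3LYP-D3(BJ)/def2-SVP in the gas phase, in electronic energy, between the separate, relaxed molecules of the two sides. Next stands a reaction energy of -26.3 kcal/mol at B3LYP/6-31G(d)//B3LYP-D3(BJ)/def2-SVP in the gas phase, in electronic energy, between the separate, relaxed molecules of the two sides. The pair with the shared functional name opens with a reaction energy of -36.4 kcal/mol at M06-2X/6-311+G(d,p)//B3LYP-D3(BJ)/def2-SVP in the gas phase, in electronic energy, between the separate, relaxed molecules of the two sides. Its second member brings a reaction energy of -35.8 kcal/mol at M06-2X/def2-TZVP//B3LYP-D3(BJ)/def2-SVP in the gas phase, in electronic energy, between the separate, relaxed molecules of the two sides. Then comes a reaction energy of -38.6 kcal/mol at PBE0-D3(BJ)/def2-TZVP//B3LYP-D3(BJ)/def2-SVP in the gas phase, in electronic energy, between the separate, relaxed molecules of the two sides. The account closes with a reaction energy of -33.4 kcal/mol at ωB97X-D/def2-TZVP//B3LYP-D3(BJ)/def2-SVP in the gas phase, in electronic energy, between the separate, relaxed molecules of the two sides.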